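`NC(=O)[C@H:2]([CH:8]=O)[CH3:3]`

The ring in which the bonds change counts four atoms at the saddle point, C2, C3, H3 and C8, in the reaction drawn as `NC(=O)[C@H:2]([CH:8]=O)[CH3:3]>>NC(=O)[CH:2]=[CH2:3].O=[CH2:8]`. This step is classed by the bonds that change in it: a carbon-hydrogen bond forms, a carbon-carbon bond breaks, a carbon-hydrogen bond breaks and a carbon-carbon single bond becomes a double bond; the other members are steps that start from one molecule, taken from two public data sets and computed anew, that share this pattern. Membership goes by the changing bonds and by which of them share an atom, not by what else the molecule bears; the largest member has 10 non-hydrogen atoms. The reactant, `[CH3:3][C@@H:2]([CH:8]=O)C(N)=O`, is one open-chain molecule with a primary amide group. Its stereocentre, C2, carries four different substituents: a hydrogen, the carbonyl carbon of the amide group, the methyl carbon C3 and the aldehyde carbon C8. C3 bears three hydrogens, and H3 is one of them. C8 bears one hydrogen and a double bond to oxygen. C3 and C8 are both attached to C2 and have no bond to each other in the reactant. The hydrogen H3 passes from one of these carbons to the other: the C3-H3 bond breaks and the C8-H3 bond forms. The C2-C8 bond breaks in the same step, and C3-C2 rises to a double bond. The products are two molecules. One is acrylamide, `[CH2:3]=[CH:2]C(N)=O`, whose new carbon-carbon double bond joins C2, now bearing one hydrogen and the amide group, to C3, now bearing two hydrogens. The other is formaldehyde, `[CH2:8]=O`, in which C8 now bears the former H3 as its second hydrogen. In this class one molecule passes through the saddle point; its barriers here are measured from the minimum at the reactant end of the path, at B3LYP-D3(BJ)/def2-SVP, on that level's own geometries and harmonic frequencies, the gas ideal at 1 atm, 298.15 K. A Gibbs free energy of activation adds to the electronic barrier the changes in zero-point energy, thermal enthalpy and, times minus the temperature, entropy. The electronic barrier of this step, 74.5 kcal/mol, becomes 70.7 kcal/mol in free energy: the correction amounts to -3.8 kcal/mol. 270 of this class's steps give a median correction of -3.1 kcal/mol; their middle four fifths span -6.1 kcal/mol to -2.0 kcal/mol; the step told here lies inside that range. The rule to carry over: electronic barrier less 3.1 kcal/mol gives the barrier in free energy, within 3.0 kcal/mol for at least four in five counted steps. On this step the rule predicts 71.4 kcal/mol, the calculation finds 70.7 kcal/mol, 0.7 kcal/mol away, inside the margin.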